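`CC(C)/[CH:5]=[S+:8]/[O-:7].CC[C:9](C)=[CH2:6]>>CC[C@@:9]1(C)[C@H:5](C(C)C)[S:8][O:7][CH2:6]1`

`CC(C)/[CH:5]=[S+:8]/[O-:7].C[C:9](c1ccoc1)=[CH2:6]>>CC(C)[C@@H:5]1[S:8][O:7][CH2:6][C@@:9]1(C)c1ccoc1`

The two reactions shown share their class: either one, taken from left to right as drawn, is a 1,3-dipolar cycloaddition of a sulfine (a thiocarbonyl oxide) to an alkene.

Both reactions start from the same sulfine, which carries an isopropyl group on C5; C5 is doubly bonded to S8, S8 bears a positive formal charge, and O7, bonded to S8, bears a negative one. Its partner on the left-hand side is in each case an alkene whose double bond joins C9 to the methylene end C6. On the right-hand side of each reaction stands one neutral molecule with a ring of five atoms: C5, S8, O7, C6 and C9. Two bonds form, the same in both reactions: C5-C9 is a new bond, and O7-C6 is a new bond. C5-S8 drops to a single bond. C9-C6 drops to a single bond. The formal charges on S8 and O7 are gone, and no bond between labelled atoms breaks. The one group that is changed stands on C9, an atom whose bonds change: the ethyl member has an ethyl group there, the 3-furyl member a 3-furyl group, joined through a carbon of the furan ring. On the right-hand side that group stands on C9 still, now a ring carbon bonded to C5 and C6.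

The four numbers rest on the structures optimised at B3LYP-D3(BJ)/def2-SVP; the reaction energies compared are electronic ones, for the gas phase; either member's reaction energy is a difference between the separate, relaxed molecules of the two sides: right-hand side less left-hand side; reaction energies are ranked with their signs, the more negative being the lower, and not ranked at 1.0 kcal/mol or less apart. Taken at B3LYP/def2-SVP, the reaction energy is -28.6 kcal/mol in the ethyl member's case and -26.8 kcal/mol in the 3-furyl member's; the ethyl member's reaction energy is the lower of the two, by 1.8 kcal/mol. At B3LYP-D3(BJ)/def2-SVP, -39.7 kcal/mol is computed as the reaction energy of the ethyl member, -38.9 kcal/mol as that of the 3-furyl member; the two differ by 0.8 kcal/mol: too close to call. The difference, the 3-furyl member's reaction energy less the ethyl member's, is itself a reaction energy: that of a formal exchange, the 3-furyl member's reaction run forwards and the ethyl member's run backwards. Between B3LYP/def2-SVP and B3LYP-D3(BJ)/def2-SVP the shifts in reaction energy are -11.1 kcal/mol for the ethyl member, -12.1 kcal/mol for the 3-furyl member; the difference reads +1.8 kcal/mol at B3LYP/def2-SVP and +0.8 kcal/mol at B3LYP-D3(BJ)/def2-SVP and so changes by 1.0 kcal/mol. For 495 counted pairs from 378 reactions of the class, by size, reaction energies shift by 9.3 kcal/mol in the median and differences change by 0.5 kcal/mol; eight in ten differences change by no more than 1.2 kcal/mol; a lower member can be named at B3LYP/def2-SVP in 386 pairs: at B3LYP-D3(BJ)/def2-SVP the same member is lower in 357, the other in none, and the call is too close in 29; this pair is one of the pairs counted for the class. For a pair of the class that was not counted, the difference at B3LYP-D3(BJ)/def2-SVP can be put equal to the one at B3LYP/def2-SVP, a rule that is off by 1.2 kcal/mol or less eight times out of ten; of the 386 ranked pairs the ranking survives in 357; one reaction energy alone shifts by 9.3 kcal/mol in the median, at least double the 0.5 kcal/mol of a difference; whether either level is right in itself, these counts do not say. This pair: a change of 1.0 kcal/mol in the difference, within the 1.2 kcal/mol that covers eight pairs in ten; the ranking that can be given at B3LYP/def2-SVP, with the ethyl member lower, is too close to call at B3LYP-D3(BJ)/def2-SVP.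

How often such an estimate holds was counted on some computed cases of the class; for further cases it may hold less often.

Oxidised sulfur needs a larger basis than def2-SVP. The reaction energies are better taken from ωB97M-V/def2-TZVP, which on the same geometries gives -31.5 kcal/mol for the ethyl member and -31.6 kcal/mol for the 3-furyl member.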